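Read off the drawing, a ketone carbonyl sits next to one end of a carbon-carbon double bond, and a boron sits one carbon beyond the other end: `CCC(=O)/[CH:9]=[CH:8]/[CH2:4][B:6]1OCCO1>>CCC(=O)[C@@H:9]([CH:8]=[CH2:4])[B:6]1OCCO1`. As drawn, from left to right, this step is a 1,3-borotropic shift of an allylboron compound.

On the left, the carbonyl carbon carries an ethyl group on one side and C9 on the other. C9 bears one hydrogen and is doubly bonded to C8. C8 bears one hydrogen and the methylene carbon C4, and the double bond is drawn trans. C4 carries two hydrogens and the boron, B6. The two remaining bonds of B6 go to oxygens, and a two-carbon bridge ties those oxygens together. The boron therefore stands in a five-membered ring of one boron, two oxygens and two carbons, and that ring is drawn the same on both sides of the arrow. The ethyl group and the carbonyl are also drawn the same on both sides.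

Four bonds change along the chain of C4, C8 and C9. B6-C4 breaks and B6-C9 forms, which takes the boron from the methylene end of the chain to the carbon that bears the carbonyl group. In the same step, C4-C8 rises to a double bond and C8-C9 drops to a single bond.

The product has a new carbon-boron bond at C9 and a terminal double bond between C8 and C4. C9 now bears the boron, the acyl group, one hydrogen and this vinyl group, and it is drawn as a stereocentre.

Electronic energies in the gas phase, barriers from the reactant at its lowest located minimum; both levels on geometries from B3LYP-D3(BJ)/def2-SVP. The barrier of this step: 36.4 kcal/mol at M06-2X/def2-TZVP; 38.2 kcal/mol at ωB97M-V/def2-TZVP; the move, +1.8 kcal/mol. Eight of ten of the 47 steps of its class computed alike show a move between +1.2 kcal/mol and +1.7 kcal/mol, with a median of +1.5 kcal/mol: this step lies over the upper end of that span. In eight of ten or more of these steps the class's median, added to the barrier at M06-2X/def2-TZVP, gave the barrier at ωB97M-V/def2-TZVP to within 0.3 kcal/mol: on a next step of the class computed alike allow for that much. On this step itself 36.4 kcal/mol with the median added gives 37.9 kcal/mol, 0.3 kcal/mol from the 38.2 kcal/mol at ωB97M-V/def2-TZVP: within that allowance.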